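Two molecules are drawn. In `C[C:6]#[N+:8][CH2-:1]`, C1 is a bare methylene end that carries the formal negative charge, N8 carries the formal positive charge, and C6 bears a methyl group. In `CO/[CH:9]=[CH:2]/[N+](=O)[O-]`, a double bond joins C9 and C2. C9 bears a methoxy group and C2 bears a nitro group.

Which bonds can form? The chain of C1, N8 and C6 has two ends and the double bond has two carbons, so two pairings exist. In one pairing, C6-C2 and C1-C9 form. This is the nitro-bearing carbon at substituted carbon path, `C[C:6]#[N+:8][CH2-:1].CO/[CH:9]=[CH:2]/[N+](=O)[O-]>>CO[C@H:9]1[CH2:1][N:8]=[C:6](C)[C@@H:2]1[N+](=O)[O-]`, and it joins the nitro-bearing C2 to the methyl-bearing C6. In the other pairing, C6-C9 and C1-C2 form. This is the nitro-bearing carbon at unsubstituted carbon path, `C[C:6]#[N+:8][CH2-:1].CO/[CH:9]=[CH:2]/[N+](=O)[O-]>>CO[C@H:9]1[C:6](C)=[N:8][CH2:1][C@@H:2]1[N+](=O)[O-]`, and it joins C2 to the bare C1. On each path C2-C9 drops to a single bond and C6-N8 drops from a triple to a double bond. Both products are five-membered rings.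

What should the structures lead one to expect? The forecaster reasoned that C1 would be the nucleophilic end and C6 the electrophilic end, probably mistakenly, since the nucleophilic end of such a nitrile ylide is usually the nitrile carbon, here C6. It reasoned that the nitro group would draw charge from C2 and leave C9 as the carbon that accepts nucleophiles. The forecaster judged that the methoxy group on C9 would soften this polarization and would leave its direction in place, but it was mistaken about the softening, since a π donor on C9 reinforces the polarization. The forecaster expected that joining C1 to C9 and C6 to C2 would be the matched arrangement, and that the nitro group would stabilize the charge developing on C2. In the rival pairing, on the forecaster's view of the two ends, C1 should attack a carbon already rich in electron density, and that pairing should lose the charge matching. The forecaster expected that the nitro-bearing carbon at substituted carbon path would have the lower barrier. It also guessed a definite size for the gap between the two barriers.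

What follows is electronic energy at ωB97M-V/def2-TZVP on geometries from B3LYP-D3(BJ)/def2-SVP in the gas phase wherever nothing else is named, with each barrier counted from the separated molecules. The blind forecast that the nitro-bearing carbon at substituted carbon path would have the lower barrier does not hold: the barrier in electronic energy above the separated molecules at ωB97M-V/def2-TZVP//B3LYP-D3(BJ)/def2-SVP in the gas phase on the nitro-bearing carbon at substituted carbon path, 2.3 kcal/mol, is higher than that on the nitro-bearing carbon at unsubstituted carbon path, 0.9 kcal/mol. As for the size of the gap, the blind forecast of 4.0 kcal/mol for the gap by which the nitro-bearing carbon at substituted carbon path would lie below the other, both barriers taken in electronic energy above the separated molecules at ωB97M-V/def2-TZVP//B3LYP-D3(BJ)/def2-SVP in the gas phase, came out 5.4 kcal/mol too large.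

What do the two saddle points look like? One optimised structure has C6-C2 at 2.55 Å and C1-C9 at 2.38 Å at the transition state of the nitro-bearing carbon at substituted carbon path. The rival structure has C6-C9 at 2.15 Å and C1-C2 at 2.85 Å at the transition state of the nitro-bearing carbon at unsubstituted carbon path.

How far has each new bond come at these saddle points? By bond order is meant the Wiberg bond order in the IAO basis, at B3LYP-D3(BJ)/def2-SVP. C1-C9 has made 29% of its change in bond order at the transition state of the nitro-bearing carbon at substituted carbon path, and C6-C2 has made 12% of its change in bond order. Read across this pair of forming bonds, C1-C9 is further along than C6-C2 at the transition state of the nitro-bearing carbon at substituted carbon path. C6-C9 has made 34% of its change in bond order at the transition state of the nitro-bearing carbon at unsubstituted carbon path, and C1-C2 has made 12% of its change in bond order. For this second pair, at the transition state of the nitro-bearing carbon at unsubstituted carbon path, C1-C2 is less advanced than C6-C9. On the position of the saddle point along the reaction, the transition state is early in both paths.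

The two barriers now stand side by side. The barrier in electronic energy above the separated molecules at ωB97M-V/def2-TZVP//B3LYP-D3(BJ)/def2-SVP in the gas phase of the nitro-bearing carbon at substituted carbon path lies 1.4 kcal/mol above that of the nitro-bearing carbon at unsubstituted carbon path. Of these two routes, the nitro-bearing carbon at unsubstituted carbon path is favoured over the nitro-bearing carbon at substituted carbon path, of the paths computed.

What of the two products? The reaction energy in electronic energy between the separate, relaxed molecules of the two sides at ωB97M-V/def2-TZVP//B3LYP-D3(BJ)/def2-SVP in the gas phase on the nitro-bearing carbon at unsubstituted carbon path, -74.7 kcal/mol, and that on the nitro-bearing carbon at substituted carbon path, -74.0 kcal/mol, are about the same.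

The same saddle points also have an energy from the method that optimised them. The barrier in electronic energy above the separated molecules at B3LYP-D3(BJ)/def2-SVP in the gas phase on the nitro-bearing carbon at substituted carbon path, -0.9 kcal/mol, is higher than that on the nitro-bearing carbon at unsubstituted carbon path, -2.3 kcal/mol.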